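`C[CH:1](N)[NH:8][C:6](N)=O`

Bonds to make and bonds to break, C6-H1, C1-H1 and N8-C6: where do you read them off? From the reaction as drawn, `C[CH:1](N)[NH:8][C:6](N)=O>>[H]/[N:8]=[C:1](\C)N.N[CH:6]=O`. In this step, as in every member of its class, a carbon-hydrogen bond forms, a carbon-hydrogen bond breaks, a carbon-nitrogen bond breaks and a carbon-nitrogen single bond becomes a double bond; the members are steps that start from one molecule, all from two public data sets and recomputed here. Membership goes by the changing bonds and by which of them share an atom, not by what else the molecule bears; the largest member has 10 non-hydrogen atoms.

What do you have on the left? One molecule, and it is a substituted urea. Its carbonyl carbon, C6, bears the oxygen, an amino group and N8. N8 bears one hydrogen of its own and links C6 to C1. C1 is a saturated carbon with four partners: a methyl group, a second amino group, H1 and N8.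

Now, which hydrogen do you have to watch? H1, the one on C1. You can see that two bonds to hydrogen are at stake, and both concern this one atom: C1-H1 breaks and C6-H1 forms. Next, look at the link between the two carbons. N8-C6 breaks, and C1-N8 rises to a double bond. At the saddle point, the reacting atoms C1, H1, C6 and N8 form a ring of four atoms.

What do you get on the right? Two molecules. One is acetamidine, whose new feature is the double bond between C1 and N8, with N8 bearing its one hydrogen. The other is formamide, in which C6 now bears the former H1.

Measured from the minimum at the reactant end of the path, the two barriers share one level, B3LYP-D3(BJ)/def2-SVP, which also gave geometries and harmonic frequencies; the gas counts as ideal, 1 atm, 298.15 K; in this class one molecule passes through the saddle point. The Gibbs free energy of activation is the electronic barrier plus the changes in zero-point energy and thermal enthalpy, plus the entropy term, which is minus the temperature times the change in entropy. This step's barrier goes from 77.4 kcal/mol in electronic energy to 74.3 kcal/mol in free energy: by -3.1 kcal/mol. 83 steps of the class are counted: their median correction is -3.5 kcal/mol, and four of five run from -5.1 kcal/mol to -2.4 kcal/mol; this step's correction lies inside that range. For a further step of the class: its electronic barrier less 3.5 kcal/mol, margin 1.6 kcal/mol: enough in at least four of five counted steps. 77.4 kcal/mol less 3.5 kcal/mol leaves 73.9 kcal/mol; computed: 74.3 kcal/mol; the gap, 0.4 kcal/mol, lies inside the margin.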